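What has to be made and broken in `CN(C)[CH2:3][CH:9]=O>>CN(C)[CH:3]=[C:9]=O.[H][H]`, and how far does its barrier depend on the kind of calculation behind it?

Let us begin with the bonds. H9-H3 is the one bond that has to form, and two bonds have to break: C3-H3 and C9-H9. C3-C9 rises to a double bond in the same step. A class means here the same pattern of bonds that form, break or change their order, between the same elements; its members are steps of two public data sets, computed anew.

Now look at the reactant as drawn. It is an aldehyde with a dimethylamino group on the carbon next to the carbonyl carbon. C9 is the aldehyde carbon: it holds a double bond to oxygen, the hydrogen H9 and a single bond to C3. C3 is a methylene carbon: it holds two hydrogens, H3 and an unlabelled one, along with the nitrogen of the dimethylamino group and C9. That nitrogen carries two methyl groups and bears no hydrogen of its own. The two hydrogens that leave therefore start on neighbouring carbons, one on each.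

All of this belongs to a single reaction step, with one saddle point between the reactant and the products. At that saddle point the reacting atoms C3, C9, H9 and H3 form a ring of four atoms.

There are two products. One is a molecule of hydrogen, made of H9 and H3. The other is a ketene: C9 now bears no hydrogen and holds double bonds to C3 and to oxygen, while C3 bears the dimethylamino nitrogen and a single hydrogen.

On geometries from B3LYP-D3(BJ)/def2-SVP throughout: electronic energies in the gas phase, with barriers from the minimum at the reactant end of the path.

78.8 kcal/mol at B3LYP/def2-SVP, 78.9 kcal/mol at B3LYP-D3(BJ)/def2-SVP: this step's barrier moves by +0.1 kcal/mol between the two.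

Its class, 89 steps computed alike, has a median of -0.6 kcal/mol for that change, with eight of ten from -1.2 kcal/mol to -0.2 kcal/mol: this step lies over the upper end of that span.

For a next step of this class computed alike: add the class's median to the barrier at B3LYP/def2-SVP and allow for 0.6 kcal/mol: in eight of ten or more of these steps the sum lay that near the barrier at B3LYP-D3(BJ)/def2-SVP.

This step's own sum, 78.2 kcal/mol, misses its barrier at B3LYP-D3(BJ)/def2-SVP by 0.7 kcal/mol: more than the allowance; taken as it is, the barrier at B3LYP/def2-SVP misses that at B3LYP-D3(BJ)/def2-SVP by 0.1 kcal/mol; this step is itself among the 89 steps counted.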